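Which bonds change in the step `C[SiH:9](C)[O:8]/[CH:5]=[CH:7]\[C:6](c1cccc(Cl)c1)=[O:3]>>C[SiH:9](C)[O:3]/[C:6](c1cccc(Cl)c1)=[CH:7]\[CH:5]=[O:8]`, and how high is its barrier? O3-Si9 has to be made and O8-Si9 has to be broken. The step drawn here, read from left to right, is a 1,5-shift of a silyl group between the two oxygens of a silyl enol ether of a 1,3-dicarbonyl compound. The chain of atoms that links the two oxygens runs O8, C5, C7, C6, O3. In the reactant, Si9 stands on O8 and bears two methyl groups and one hydrogen. C5 bears one hydrogen and is joined to O8 by a single bond and to C7 by a double bond. C7 bears one hydrogen and is joined to C6 by a single bond. C6 is the carbonyl carbon of a ketone: it holds O3 by a double bond and bears a meta-chlorophenyl ring. O3 has no partner other than C6. Both sides of the step are neutral molecules with no formal charges. Si9 keeps its two methyl groups and its hydrogen, and the chlorophenyl ring stays on C6. In the same step, the bonds of the chain change: C6-C7 rises to a double bond, C5-O8 rises to a double bond, O3-C6 drops to a single bond and C7-C5 drops to a single bond. The product is again a silyl enol ether, now with Si9 on O3: C6 bears O3 and the chlorophenyl ring and holds the new double bond to C7, while C5 has become an aldehyde carbon with its hydrogen and the new double bond to O8. Both barriers are electronic energies in the gas phase, counted from the reactant at its lowest located minimum, on geometries from B3LYP-D3(BJ)/def2-SVP. The barrier of this step: 7.6 kcal/mol at B3LYP-D3(BJ)/def2-SVP; 8.3 kcal/mol at B3LYP-D3(BJ)/def2-TZVP; the move, +0.7 kcal/mol. That move has a median of +0.7 kcal/mol in its class (100 steps computed alike) and runs from +0.2 kcal/mol to +1.4 kcal/mol in eight of ten: this step lies inside that span. In eight of ten or more of these steps the class's median, added to the barrier at B3LYP-D3(BJ)/def2-SVP, gave the barrier at B3LYP-D3(BJ)/def2-TZVP to within 0.7 kcal/mol: on a next step of the class computed alike allow for that much. For this step the sum is 8.3 kcal/mol and the barrier at B3LYP-D3(BJ)/def2-TZVP 8.3 kcal/mol: 0.0 kcal/mol apart, within the allowance; without the median added the miss is 0.7 kcal/mol; this step is one of the 100 steps counted.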